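Follow the reaction `CC(=O)[C:2](C)=[N+:5]=[N-:9].C/[N:1]=[CH:8]/CC(F)F>>CC(=O)[C@:2]1(C)[N:5]=[N:9][N:1](C)[C@@H:8]1CC(F)F` from its reactant end to its product end, and state where its transition state lies and how high its barrier is.

Two bonds have to be made, C2-C8 and N9-N1. No bond has to break outright. C2-N5 drops to a single bond, and C8-N1 drops to a single bond. N5-N9 is drawn double on both sides.

The step drawn here, read from left to right, is a 1,3-dipolar cycloaddition of a diazo compound to an imine.

In the diazo compound, C2 carries a methyl group and an acetyl group and stands at the carbon end of the chain C2, N5, N9. N5 bears the formal positive charge and N9 the formal negative charge. In the imine, N1 carries a methyl group, and C8 carries one hydrogen and a difluoroethyl group. In the drawn product no atom carries a formal charge. C2 is bonded to its methyl group, its acetyl group, N5 and C8. C8 is bonded to its hydrogen, its difluoroethyl group, C2 and N1. N1 is bonded to its methyl group, C8 and N9. The atoms C2, N5, N9, N1 and C8 make up a ring of five, and C2 and C8 are both stereocentres in the drawing.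

The path itself comes next, and two conventions go with it. What follows is electronic energy at B3LYP-D3(BJ)/def2-SVP in the gas phase, with each barrier counted from the complex of the two partners, wherever nothing else is named. By bond order is meant the Wiberg bond order in the IAO basis, by charge the IAO charge.

The pairs of atoms to watch are C2 with C8 and N9 with N1. The point at 1% of the stretch of the path in which the bonds change has an electronic energy at B3LYP-D3(BJ)/def2-SVP in the gas phase of 14.0 kcal/mol above the complex of the two partners, with 2.57 Å for C2-C8 (bond order 0.06), 2.53 Å for N9-N1 (0.04).

Where does the transition state lie? 45% of the stretch of the path in which the bonds change lies before the transition state. The two forming bonds have made 41% of their change in bond order at the transition state, on average: by that measure (under 40% early, over 60% late) it is central; where it lies on the way, in per cent of the stretch, is another measure.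

The reacting atoms form a ring of five atoms at this saddle point, and the carbonyl group on C2 is s-trans, with its oxygen on the side of its bond to C2 away from the double bond C2-N5. The path runs in one stage.

How high is the saddle point? The calculation gives a 28.1 kcal/mol barrier at B3LYP-D3(BJ)/def2-SVP in the gas phase, in electronic energy, above the complex of the two partners, next to a 28.0 kcal/mol barrier at ωB97M-V/def2-TZVP//B3LYP-D3(BJ)/def2-SVP in the gas phase, in electronic energy, above the complex of the two partners.

Now back to C2-C8 and N9-N1. The point at 51% of the stretch of the path in which the bonds change has an electronic energy at B3LYP-D3(BJ)/def2-SVP in the gas phase of 27.5 kcal/mol above the complex of the two partners, with 2.01 Å for C2-C8 (bond order 0.56), 2.00 Å for N9-N1 (0.48). At 51% of that stretch the path is not yet at its end: the energy there lies 36.4 kcal/mol above the minimum at the product end of the path. The calculation puts the step at a reaction energy of -8.9 kcal/mol at B3LYP-D3(BJ)/def2-SVP in the gas phase, in electronic energy, between the minima at the two ends of the path.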